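Question: for the rearrangement `O=[N+]([O-])/[CH:5]=[CH:2]\[CH2:3][O:4][CH:8]=[CH2:1]>>O=[N+]([O-])[C@H:5]([CH2:1][CH:8]=[O:4])[CH:2]=[CH2:3]`, how high is the barrier, and from which starting point and by which method is it counted?

Answer. The drawn reactant `[CH2:1]=[CH:8][O:4][CH2:3]/[CH:2]=[CH:5]\[N+](=O)[O-]` carries a nitro group on C5, which is doubly bonded to C2. C2 is joined to the methylene carbon C3, and C3 to the ether oxygen O4. On the other side of O4 stands a vinyl group, C8 and its terminal methylene C1. In the product `[CH2:3]=[CH:2][C@@H:5]([CH2:1][CH:8]=[O:4])[N+](=O)[O-]` the nitro group still sits on C5, now a stereocentre with four single bonds. The bond C1-C5 forms and O4-C3 breaks. C8-O4 rises to a double bond, giving an aldehyde, and C3-C2 rises to a double bond, giving a terminal vinyl group. C1-C8 drops to a single bond, and C2-C5 drops to a single bond. At the transition state the reacting atoms form a ring of six atoms, in the boat shape.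

The forecaster reasoned that the new carbonyl group should pay for the lost carbon-carbon double bond and make the step release energy. It reasoned that the conjugation of the nitro group with the alkene would be given up, which should take away a part of that release. For the barrier the forecaster thought that the nitro group would leave C5 poor in electrons against a C1 rich in electrons, so that the polarised new bond should bring the barrier below that of the unsubstituted parent; but that premise is mistaken, as the nitro group makes the far carbon C2, not C5, the electrophilic end of the alkene. The forecaster argued that the boat shape would add a penalty through eclipsing and flagpole repulsion.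

For the energies, the level is ωB97M-V/def2-TZVP//B3LYP-D3(BJ)/def2-SVP in the gas phase and the energies are given in electronic energy, unless something else is named; a barrier is counted from the reactant at its lowest located minimum. Between the two sides the calculation finds a reaction energy in electronic energy between the separate, relaxed molecules of the two sides at ωB97M-V/def2-TZVP//B3LYP-D3(BJ)/def2-SVP in the gas phase that comes to -18.2 kcal/mol. The blind forecast of -18.0 kcal/mol for the reaction energy in electronic energy between the separate, relaxed molecules of the two sides at ωB97M-V/def2-TZVP//B3LYP-D3(BJ)/def2-SVP in the gas phase was 0.2 kcal/mol too high, which counts as a hit. The climb to the saddle point comes out as a 42.0 kcal/mol barrier in electronic energy above the reactant at its lowest located minimum at ωB97M-V/def2-TZVP//B3LYP-D3(BJ)/def2-SVP in the gas phase. On the height of that climb, the blind forecast of 27.0 kcal/mol for the barrier in electronic energy above the reactant at its lowest located minimum at ωB97M-V/def2-TZVP//B3LYP-D3(BJ)/def2-SVP in the gas phase was 15.0 kcal/mol too low.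

The starting point of the count comes next. Counted along the path itself, the same saddle point has a 41.6 kcal/mol barrier in electronic energy above the minimum at the reactant end of the path at ωB97M-V/def2-TZVP//B3LYP-D3(BJ)/def2-SVP in the gas phase.

Then the method. Keeping the structures of the saddle point and of the minima on both sides as B3LYP-D3(BJ)/def2-SVP gave them, the barrier in electronic energy above the reactant at its lowest located minimum in the gas phase is 35.0 kcal/mol at B3LYP-D3(BJ)/def2-SVP, 34.3 kcal/mol at B3LYP-D3(BJ)/def2-TZVP, 37.9 kcal/mol at PBE0-D3(BJ)/def2-TZVP, 42.6 kcal/mol at ωB97X-D/def2-SVP and 42.0 kcal/mol at ωB97M-V/def2-TZVP. As shifts against the level of the geometry: set against B3LYP-D3(BJ)/def2-SVP, B3LYP-D3(BJ)/def2-TZVP//B3LYP-D3(BJ)/def2-SVP moves the barrier, counted from the reactant at its lowest located minimum, by 0.7 kcal/mol, which counts as about the same, both in electronic energy in the gas phase. Further, set against B3LYP-D3(BJ)/def2-SVP, PBE0-D3(BJ)/def2-TZVP//B3LYP-D3(BJ)/def2-SVP raises the barrier, counted from the reactant at its lowest located minimum, by 2.9 kcal/mol, both in electronic energy in the gas phase. With the range-separated functional in the small basis, set against B3LYP-D3(BJ)/def2-SVP, ωB97X-D/def2-SVP//B3LYP-D3(BJ)/def2-SVP raises the barrier, counted from the reactant at its lowest located minimum, by 7.6 kcal/mol, both in electronic energy in the gas phase.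

The medium stands at the end. Going from the gas phase to the SMD (solvation model based on density) continuum model of toluene at B3LYP-D3(BJ)/def2-SVP, in electronic energy, moves the barrier, counted from the reactant at its lowest located minimum, by 0.1 kcal/mol, which counts as about the same. Going from the gas phase to the SMD (solvation model based on density) continuum model of acetonitrile at B3LYP-D3(BJ)/def2-SVP, in electronic energy, moves the barrier, counted from the reactant at its lowest located minimum, by 0.1 kcal/mol, which counts as about the same.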